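`Fc1cccc(=[S:9])[nH:8]1.[OH2:4]`

Let's begin with the drawing. The molecule on the left has a six-membered ring. The ring nitrogen N8 carries the hydrogen H8. On one side of N8 sits the ring carbon that bears the doubly bonded sulfur S9; on the other side sits the ring carbon that bears the fluorine. Next to this molecule you have one water molecule, with its oxygen O4 and its hydrogen H4. Here is the reaction as drawn: `Fc1cccc(=[S:9])[nH:8]1.[OH2:4]>>Fc1cccc([SH:9])[n:8]1.[OH2:4]`.

What changes? Compare the two sides and you can list it yourself. H8-N8 breaks and H8-O4 forms. O4-H4 breaks and S9-H4 forms. That makes two bonds broken and two formed, and the right-hand side again shows a water molecule, now holding H8. The step drawn here, read from left to right, is a tautomerisation by a 1,3-proton shift over one relay molecule.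

So how high is the barrier? And what do you count it from? Does the number change when you change the level on the same geometries? Let's fix the convention: the level is ωB97M-V/def2-TZVP//B3LYP-D3(BJ)/ma-def2-SVP (with p functions on hydrogen) in a conductor-like polarizable continuum model of water and the energies are given in electronic energy, unless something else is named; a barrier is counted from the separated molecules; the geometries were optimised in that medium too.

For the climb to the saddle point, the calculation gives a 6.5 kcal/mol barrier in electronic energy above the separated molecules at ωB97M-V/def2-TZVP//B3LYP-D3(BJ)/ma-def2-SVP (with p functions on hydrogen) in a conductor-like polarizable continuum model of water.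

Now, the two partners can also form a complex, and that complex is a starting point of its own. Count from there, and the same saddle point carries a 12.7 kcal/mol barrier in electronic energy above the complex of the two partners at ωB97M-V/def2-TZVP//B3LYP-D3(BJ)/ma-def2-SVP (with p functions on hydrogen) in a conductor-like polarizable continuum model of water.

How far apart do the two zeros lie on the level of the geometries? Counted from the complex of the two partners the barrier in electronic energy at B3LYP-D3(BJ)/ma-def2-SVP (with p functions on hydrogen) in a conductor-like polarizable continuum model of water is 6.5 kcal/mol higher than counted from the separated molecules. One caution: in a basis of this size each partner borrows the other's basis functions once the two are close, which lowers the complex and the transition state by a few kcal/mol against the separated molecules (basis-set superposition).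

Next comes the second question, the level of theory. What do you get when the structures stay as they are and only the energy evaluation changes? On the geometries optimised at B3LYP-D3(BJ)/ma-def2-SVP (with p functions on hydrogen), the saddle point's and those of the minima on both sides, the barrier in electronic energy above the separated molecules in a conductor-like polarizable continuum model of water comes to 5.6 kcal/mol at B3LYP-D3(BJ)/ma-def2-SVP (with p functions on hydrogen), 5.9 kcal/mol at B3LYP-D3(BJ)/def2-TZVP, 6.4 kcal/mol at M06-2X/def2-TZVP, 8.1 kcal/mol at ωB97X-D/def2-TZVP and 6.5 kcal/mol at ωB97M-V/def2-TZVP.

Where does the step lead? There is one more quantity to read.

The step has a reaction energy of 3.2 kcal/mol in electronic energy between the minima at the two ends of the path at B3LYP-D3(BJ)/ma-def2-SVP (with p functions on hydrogen) in a conductor-like polarizable continuum model of water.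

The path has a reaction energy of 1.1 kcal/mol in electronic energy between the minima at the two ends of the path at ωB97M-V/def2-TZVP//B3LYP-D3(BJ)/ma-def2-SVP (with p functions on hydrogen) in a conductor-like polarizable continuum model of water.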